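Look at the board with me and read the groups off what is drawn: `FC(F)(F)[C:8]([CH:10]=[C:4]=[O:7])=[O:1].Cl[C:5]#[CH:3]>>FC(F)(F)[c:8]1[cH:10][c:4](=[O:7])[c:5](Cl)[cH:3][o:1]1`. On the left, C8 carries the trifluoromethyl group and a carbonyl oxygen, O1. C8 is joined to the methine carbon C10, and C10 is joined to C4, the central carbon of a ketene whose oxygen is O7. What sits on the alkyne? C5 carries the chlorine, and C3 carries a hydrogen. Which bonds must form? O1-C3 forms and C4-C5 forms, so a ring closes through O1, C8, C10, C4, C5 and C3. The product on the right holds a six-membered ring. The step drawn here, read from left to right, is a [4+2] cycloaddition of an alpha-oxoketene with an alkyne to a 4H-pyran-4-one.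

What would you forecast from the structures alone? The forecaster reasoned that the neighbouring carbonyl and the trifluoromethyl group would make C4 strongly electrophilic. It reasoned that the four atoms from O1 to C4 would form a very reactive unit. It also reasoned that the alkyne would be a somewhat poorer partner than an electron-rich alkene. The forecaster expected a strongly negative reaction energy. It reasoned that two pi bonds would be traded for two sigma bonds. It expected the alkyne to give up a high-energy triple bond and the product to be a conjugated ring. It thought that the trifluoromethyl group would not materially change that energy.

Now to the calculation. From here on, energies are given in electronic energy at ωB97M-V/def2-TZVP//B3LYP-D3(BJ)/def2-SVP in the gas phase, unless something else is named, and a barrier is counted from the separated molecules. How high is the climb? The calculation arrives at a 25.0 kcal/mol barrier in electronic energy above the separated molecules at ωB97M-V/def2-TZVP//B3LYP-D3(BJ)/def2-SVP in the gas phase. The blind forecast of 23.0 kcal/mol for the barrier in electronic energy above the separated molecules at ωB97M-V/def2-TZVP//B3LYP-D3(BJ)/def2-SVP in the gas phase came out 2.0 kcal/mol too low, which counts as a hit.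

Now keep the same geometries and swap the level. The barrier in electronic energy above the separated molecules in the gas phase, always with the saddle point and the minima on both sides as optimised at B3LYP-D3(BJ)/def2-SVP, comes to 17.0 kcal/mol at B3LYP-D3(BJ)/def2-SVP, 20.8 kcal/mol at B3LYP/6-31G(d), 22.0 kcal/mol at M06-2X/6-31G(d), 17.1 kcal/mol at PBE0-D3(BJ)/def2-SVP and 25.0 kcal/mol at ωB97M-V/def2-TZVP. How far does each level sit from the one that made the geometry? Take them in turn. To begin with, in electronic energy in the gas phase, the change from B3LYP-D3(BJ)/def2-SVP to B3LYP/6-31G(d)//B3LYP-D3(BJ)/def2-SVP raises the barrier, counted from the separated molecules, by 3.8 kcal/mol. Next, in electronic energy in the gas phase, the change from B3LYP-D3(BJ)/def2-SVP to M06-2X/6-31G(d)//B3LYP-D3(BJ)/def2-SVP raises the barrier, counted from the separated molecules, by 5.0 kcal/mol. Then, in electronic energy in the gas phase, the change from B3LYP-D3(BJ)/def2-SVP to PBE0-D3(BJ)/def2-SVP//B3LYP-D3(BJ)/def2-SVP moves the barrier, counted from the separated molecules, by 0.1 kcal/mol, which counts as about the same.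

And what if you add a continuum medium? Going from the gas phase to a conductor-like polarizable continuum model of acetonitrile at B3LYP-D3(BJ)/def2-SVP, in electronic energy, raises the barrier, counted from the separated molecules, by 2.7 kcal/mol. Next comes the second model: going from the gas phase to the SMD (solvation model based on density) continuum model of acetonitrile at B3LYP-D3(BJ)/def2-SVP, in electronic energy, raises the barrier, counted from the separated molecules, by 1.9 kcal/mol. What about toluene? Going from the gas phase to a conductor-like polarizable continuum model of toluene at B3LYP-D3(BJ)/def2-SVP, in electronic energy, raises the barrier, counted from the separated molecules, by 1.5 kcal/mol. Alongside it, going from the gas phase to the SMD (solvation model based on density) continuum model of toluene at B3LYP-D3(BJ)/def2-SVP, in electronic energy, moves the barrier, counted from the separated molecules, by 0.9 kcal/mol, which counts as about the same.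

Where does the step lead? The path carries a reaction energy of -60.8 kcal/mol in electronic energy between the minima at the two ends of the path at B3LYP-D3(BJ)/def2-SVP in the gas phase. It also carries a reaction energy of -56.9 kcal/mol in electronic energy between the minima at the two ends of the path at ωB97M-V/def2-TZVP//B3LYP-D3(BJ)/def2-SVP in the gas phase. The step ends on a reaction energy of -59.9 kcal/mol in electronic energy between the separate, relaxed molecules of the two sides at ωB97M-V/def2-TZVP//B3LYP-D3(BJ)/def2-SVP in the gas phase. The blind forecast of -58.0 kcal/mol for the reaction energy in electronic energy between the separate, relaxed molecules of the two sides at ωB97M-V/def2-TZVP//B3LYP-D3(BJ)/def2-SVP in the gas phase came out 1.9 kcal/mol too high, which counts as a hit.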